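The question: for the step `C[C:10]([CH3:7])=[CH:1][CH-:4][N+:8]#[C:5]C#N>>C[C:10](=[CH2:7])/[CH:1]=[CH:4]\[N:8]=[CH:5]\C#N`, how high is the barrier, and how far does that number differ from one level of theory to the next on one set of optimised structures?

The answer begins with the bonds. H7-C7 breaks and H7-C5 forms, so the hydrogen H7 passes from the methyl carbon C7 to C5, the carbon that carries the cyano group. Along the carbon chain, C7-C10 rises to a double bond, C10-C1 drops to a single bond and C1-C4 rises to a double bond; beyond it, N8-C5 drops from a triple to a double bond. The formal charges on C4 and N8 are gone in the product. The step drawn here, read from left to right, is a [1,6] shift of hydrogen from a methyl group, cis to the dipole on the far carbon of the vinyl group, to the nitrile carbon of a C-vinyl nitrile ylide, giving a 2-azatriene.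

The saddle point and the minima on both sides were optimised at B3LYP-D3(BJ)/def2-SVP, and each of the other levels is a single point on those structures. Three questions are open. What barrier does each level give? What reaction energy does each give? How large is each shift from the geometry's own level?

The setting, unless another is named: electronic energy, B3LYP-D3(BJ)/def2-SVP, the gas phase, with a barrier measured from the reactant at its lowest located minimum.

Passing the saddle point on the way from `CC(C)=C[CH-][N+]#CC#N` costs a barrier of 13.5 kcal/mol at B3LYP-D3(BJ)/def2-SVP in the gas phase, in electronic energy, above the reactant at its lowest located minimum. The single points begin with a barrier of 14.7 kcal/mol at B3LYP/6-31G(d)//B3LYP-D3(BJ)/def2-SVP in the gas phase, in electronic energy, above the reactant at its lowest located minimum. The second one gives a barrier of 13.6 kcal/mol at B3LYP-D3(BJ)/6-31G(d)//B3LYP-D3(BJ)/def2-SVP in the gas phase, in electronic energy, above the reactant at its lowest located minimum. The third one gives a barrier of 16.3 kcal/mol at M06-2X/6-311+G(d,p)//B3LYP-D3(BJ)/def2-SVP in the gas phase, in electronic energy, above the reactant at its lowest located minimum. The fourth one comes out with a barrier of 12.5 kcal/mol at PBE0-D3(BJ)/def2-TZVP//B3LYP-D3(BJ)/def2-SVP in the gas phase, in electronic energy, above the reactant at its lowest located minimum. The fifth one closes the series with a barrier of 16.2 kcal/mol at ωB97M-V/def2-TZVP//B3LYP-D3(BJ)/def2-SVP in the gas phase, in electronic energy, above the reactant at its lowest located minimum.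

The product `C=C(C)/C=C\N=C\C#N` is the other end of the path, and the same series applies to it. The geometry's own level gives a reaction energy of -21.4 kcal/mol at B3LYP-D3(BJ)/def2-SVP in the gas phase, in electronic energy, between the reactant and the product, each at its lowest located minimum. The first single point gives a reaction energy of -22.5 kcal/mol at B3LYP/6-31G(d)//B3LYP-D3(BJ)/def2-SVP in the gas phase, in electronic energy, between the reactant and the product, each at its lowest located minimum. The second one gives a reaction energy of -22.3 kcal/mol at B3LYP-D3(BJ)/6-31G(d)//B3LYP-D3(BJ)/def2-SVP in the gas phase, in electronic energy, between the reactant and the product, each at its lowest located minimum. The third one gives a reaction energy of -24.6 kcal/mol at M06-2X/6-311+G(d,p)//B3LYP-D3(BJ)/def2-SVP in the gas phase, in electronic energy, between the reactant and the product, each at its lowest located minimum. The fourth one gives a reaction energy of -22.0 kcal/mol at PBE0-D3(BJ)/def2-TZVP//B3LYP-D3(BJ)/def2-SVP in the gas phase, in electronic energy, between the reactant and the product, each at its lowest located minimum. The fifth one gives a reaction energy of -24.8 kcal/mol at ωB97M-V/def2-TZVP//B3LYP-D3(BJ)/def2-SVP in the gas phase, in electronic energy, between the reactant and the product, each at its lowest located minimum.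

That leaves the shifts of the barrier, taken in the same order. How far does the first single point stand from the geometry's own value? From B3LYP-D3(BJ)/def2-SVP to B3LYP/6-31G(d)//B3LYP-D3(BJ)/def2-SVP the barrier, counted from the reactant at its lowest located minimum, rises by 1.2 kcal/mol; both barriers are in electronic energy in the gas phase. And the second? From B3LYP-D3(BJ)/def2-SVP to B3LYP-D3(BJ)/6-31G(d)//B3LYP-D3(BJ)/def2-SVP the barrier, counted from the reactant at its lowest located minimum, moves by 0.1 kcal/mol: the two values count as about the same; both barriers are in electronic energy in the gas phase. What of the third? From B3LYP-D3(BJ)/def2-SVP to M06-2X/6-311+G(d,p)//B3LYP-D3(BJ)/def2-SVP the barrier, counted from the reactant at its lowest located minimum, rises by 2.8 kcal/mol; both barriers are in electronic energy in the gas phase. And the fourth? From B3LYP-D3(BJ)/def2-SVP to PBE0-D3(BJ)/def2-TZVP//B3LYP-D3(BJ)/def2-SVP the barrier, counted from the reactant at its lowest located minimum, moves by 1.0 kcal/mol: the two values count as about the same; both barriers are in electronic energy in the gas phase. The fifth remains. From B3LYP-D3(BJ)/def2-SVP to ωB97M-V/def2-TZVP//B3LYP-D3(BJ)/def2-SVP the barrier, counted from the reactant at its lowest located minimum, rises by 2.7 kcal/mol; both barriers are in electronic energy in the gas phase.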